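In `C[C:8](=[CH2:5])[CH-:2][N+:6]#[C:1]CC#N>>C[C:8]1=[CH:2][N:6]=[C:1](CC#N)[CH2:5]1`, a methyl group sits on C8 and a cyanomethyl group sits on C1. C8 is the inner carbon of the alkene, with the methylene end C5 as its partner, and it is bonded to C2, which bears the formal negative charge. N6 bears the formal positive charge and stands between C2 and C1. C1-C5 forms, C2-C8 rises to a double bond, C1-N6 drops from a triple to a double bond, and C8-C5 drops to a single bond. The product contains a five-membered ring with the nitrogen in it.

As drawn, from left to right, this step is a 1,5-electrocyclisation of a C-vinyl nitrile ylide.

How high is the saddle point of this closure? Does that height depend on the kind of energy quoted? From which point does the count start?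

Throughout, energies are given in electronic energy at ωB97M-V/def2-TZVP//B3LYP-D3(BJ)/def2-SVP in the gas phase and a barrier is counted from the reactant at its lowest located minimum, unless something else is named. The bare electronic energy puts the closure at a barrier of 13.2 kcal/mol at ωB97M-V/def2-TZVP//B3LYP-D3(BJ)/def2-SVP in the gas phase, in electronic energy, above the reactant at its lowest located minimum.

What does the vibrational correction do? Once zero-point energy enters, the calculation has a barrier of 12.7 kcal/mol at ωB97M-V/def2-TZVP//B3LYP-D3(BJ)/def2-SVP in the gas phase, in electronic energy with zero-point energy, above the reactant at its lowest located minimum.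

The enthalpy of activation is the heat content of the saddle point minus that of the reactant, with zero-point and thermal motion counted in. For this closure the value is a barrier of 12.2 kcal/mol at ωB97M-V/def2-TZVP//B3LYP-D3(BJ)/def2-SVP in the gas phase, in enthalpy, above the reactant at its lowest located minimum.

Where does free energy stand? In the harmonic treatment, the closure comes to a barrier of 13.5 kcal/mol at ωB97M-V/def2-TZVP//B3LYP-D3(BJ)/def2-SVP in the gas phase, in free energy (harmonic, 1 atm), above the reactant at its lowest located minimum.

How are the low modes handled? Treated after Grimme, they give a barrier of 13.2 kcal/mol at ωB97M-V/def2-TZVP//B3LYP-D3(BJ)/def2-SVP in the gas phase, in free energy (low modes after Grimme, 1 atm), above the reactant at its lowest located minimum.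

The last choice is the standard state. With the harmonic treatment it comes to a barrier of 13.5 kcal/mol at ωB97M-V/def2-TZVP//B3LYP-D3(BJ)/def2-SVP in the gas phase, in free energy (harmonic, 1 M), above the reactant at its lowest located minimum. With the low modes after Grimme it comes to a barrier of 13.2 kcal/mol at ωB97M-V/def2-TZVP//B3LYP-D3(BJ)/def2-SVP in the gas phase, in free energy (low modes after Grimme, 1 M), above the reactant at its lowest located minimum.

Does the starting point of the count move the number? Each barrier so far shares its zero. The end of the path on the reactant side is a starting point of its own, and it carries a barrier of 11.2 kcal/mol at ωB97M-V/def2-TZVP//B3LYP-D3(BJ)/def2-SVP in the gas phase, in electronic energy, above the minimum at the reactant end of the path.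

Where does the step lead?

The closure has a reaction energy of -50.9 kcal/mol at ωB97M-V/def2-TZVP//B3LYP-D3(BJ)/def2-SVP in the gas phase, in electronic energy, between the minima at the two ends of the path.

The step has a reaction energy of -43.2 kcal/mol at B3LYP-D3(BJ)/def2-SVP in the gas phase, in electronic energy, between the minima at the two ends of the path.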